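The question is how high the barrier of the step `COC(=O)[C:6]1=[C:5](C(C)(C)C)[CH2:7][N:9]=[N:1][CH2:3]1>>COC(=O)[C:6]([C:5](C(C)(C)C)=[CH2:7])=[CH2:3].[N:9]#[N:1]` stands, and from what that number is counted.

The ester group sits on C6 and the tert-butyl group on C5, and these two ring carbons share a double bond. C7 is a methylene carbon bonded to C5 and N9; C3 is a methylene carbon bonded to C6 and N1. N9 and N1 share the second double bond. The ring has six members. Two bonds break, C7-N9 and C3-N1, and dinitrogen leaves. C7-C5 and C6-C3 rise to double bonds, and C5-C6 drops to a single bond. As drawn, from left to right, this step is a retro-Diels-Alder loss of dinitrogen from a 3,6-dihydropyridazine to a diene.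

From the structures one would expect the two carbon-nitrogen bonds to break synchronously. The forecaster reasoned that the developing nitrogen-nitrogen triple bond would already stabilise the transition state. It expected the barrier to be lowered slightly by the push of the tert-butyl group and by the ester's conjugation with the forming diene. The forecaster thought that the ester's conjugation with the C5-C6 double bond would keep the reactant a little lower in energy. The forecaster argued that release of dinitrogen with its very strong triple bond would make the step strongly downhill. The forecaster judged that twisting about the central carbon-carbon bond should stabilise the open diene further, and that the ester's conjugation with the new C6-C3 double bond should add to this.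

The answer needs a convention for its energies. Energies are given in electronic energy at ωB97M-V/def2-TZVP//B3LYP-D3(BJ)/def2-SVP in the gas phase, unless something else is named, and a barrier is counted from the reactant at its lowest located minimum. For this saddle point the calculation yields a barrier in electronic energy above the reactant at its lowest located minimum at ωB97M-V/def2-TZVP//B3LYP-D3(BJ)/def2-SVP in the gas phase that comes to 14.9 kcal/mol. The blind forecast of 28.0 kcal/mol for the barrier in electronic energy above the reactant at its lowest located minimum at ωB97M-V/def2-TZVP//B3LYP-D3(BJ)/def2-SVP in the gas phase came out 13.1 kcal/mol too high.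

The count has a second starting point. From there the step shows a barrier in electronic energy above the minimum at the reactant end of the path at ωB97M-V/def2-TZVP//B3LYP-D3(BJ)/def2-SVP in the gas phase that comes to 14.9 kcal/mol.

Next comes the level of theory, on unchanged geometries. The barrier in electronic energy above the reactant at its lowest located minimum in the gas phase, always with the saddle point and the minima on both sides as optimised at B3LYP-D3(BJ)/def2-SVP, comes to 14.0 kcal/mol at B3LYP-D3(BJ)/def2-SVP, 14.1 kcal/mol at M06-2X/6-311+G(d,p), 15.8 kcal/mol at M06-2X/6-31G(d), 18.5 kcal/mol at PBE0-D3(BJ)/def2-SVP and 14.9 kcal/mol at ωB97M-V/def2-TZVP. Shift by shift, set against B3LYP-D3(BJ)/def2-SVP, M06-2X/6-311+G(d,p)//B3LYP-D3(BJ)/def2-SVP moves the barrier, counted from the reactant at its lowest located minimum, by 0.1 kcal/mol, which counts as about the same, both in electronic energy in the gas phase. Next, set against B3LYP-D3(BJ)/def2-SVP, M06-2X/6-31G(d)//B3LYP-D3(BJ)/def2-SVP raises the barrier, counted from the reactant at its lowest located minimum, by 1.9 kcal/mol, both in electronic energy in the gas phase. Lastly, set against B3LYP-D3(BJ)/def2-SVP, PBE0-D3(BJ)/def2-SVP//B3LYP-D3(BJ)/def2-SVP raises the barrier, counted from the reactant at its lowest located minimum, by 4.5 kcal/mol, both in electronic energy in the gas phase.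

Where the step leads is the final question. The step ends with a -32.2 kcal/mol reaction energy in electronic energy between the minima at the two ends of the path at B3LYP-D3(BJ)/def2-SVP in the gas phase. The calculation also gives a -38.1 kcal/mol reaction energy in electronic energy between the minima at the two ends of the path at ωB97M-V/def2-TZVP//B3LYP-D3(BJ)/def2-SVP in the gas phase. The separated products show a -36.5 kcal/mol reaction energy in electronic energy between the separate, relaxed molecules of the two sides at ωB97M-V/def2-TZVP//B3LYP-D3(BJ)/def2-SVP in the gas phase. The blind forecast of -45.0 kcal/mol for the reaction energy in electronic energy between the separate, relaxed molecules of the two sides at ωB97M-V/def2-TZVP//B3LYP-D3(BJ)/def2-SVP in the gas phase came out 8.5 kcal/mol too low.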